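Straight from the drawing, in `CS[C:1]1=[C:8](C)[C@H:7]2[N:5]=[N:2][C@:9]1(C)[N:4]=[N:6]2>>CS[c:1]1[c:9](C)[n:2][n:5][cH:7][c:8]1C.[N:6]#[N:4]`: the bridgehead C9 carries a methyl group and the bridgehead C7 a hydrogen, while C1, next to C9, carries a methylthio group and C8, next to C7, a methyl group.

The step drawn here, read from left to right, is a retro-Diels-Alder loss of dinitrogen from the bicyclic adduct of an azine and an alkyne.

The left side is one molecule, a bicycle with three two-atom bridges between C7 and C9: the carbon pair C1 and C8, joined by a double bond; the nitrogen pair N2 and N5, joined by a double bond; and the nitrogen pair N4 and N6, also joined by a double bond. The right side is two molecules: a six-membered ring of C1, C9, N2, N5, C7 and C8, its two nitrogens adjacent, and dinitrogen, made of N4 and N6.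

Two bonds break: C9-N4 and N6-C7. No pair of atoms unbonded on the left is bonded on the right. N4-N6, a double bond in the bridge, is a triple bond in the dinitrogen. Around the ring, C9-N2, C7-N5, C9-C1 and C7-C8 gain double-bond character.

Both levels are run on one set of geometries, from B3LYP-D3(BJ)/def2-SVP; all energies are electronic energies in the gas phase; a reaction energy is the difference between the separate, relaxed molecules of the two sides.

The reaction energy of this step is -62.4 kcal/mol at B3LYP/def2-SVP, -57.3 kcal/mol at B3LYP-D3(BJ)/def2-SVP: the reaction energy shifts by +5.1 kcal/mol.

Over 44 counted steps of this class, the shift has a median of +5.1 kcal/mol, eight of ten from +5.0 kcal/mol to +5.3 kcal/mol; this step is among those counted and lies inside that span.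

Given a further step of the class, its reaction energy at B3LYP/def2-SVP plus 5.1 kcal/mol stands for the one at B3LYP-D3(BJ)/def2-SVP, give or take 0.2 kcal/mol, as far as that span reaches from the median; such a margin covers the move from one level to the other and says nothing of the error left at the second.

Worked on this step, -62.4 kcal/mol plus 5.1 kcal/mol makes -57.3 kcal/mol: the value at B3LYP-D3(BJ)/def2-SVP, to the tenth.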